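`O=C(C(F)(F)F)[C:2]#[N+:4][S-:9].COC[C:7]#[N:8]`

Two bonds have to be made, C2-N8 and S9-C7, and none has to be broken in `O=C(C(F)(F)F)[C:2]#[N+:4][S-:9].COC[C:7]#[N:8]>>COC[c:7]1[s:9][n:4][c:2](C(=O)C(F)(F)F)[n:8]1`. As drawn, from left to right, this step is a 1,3-dipolar cycloaddition of a nitrile sulfide to a nitrile. The nitrile sulfide `O=C([C:2]#[N+:4][S-:9])C(F)(F)F` is a chain of three atoms: C2 is triple-bonded to N4, which carries the formal positive charge, and N4 is singly bonded to S9, which carries the formal negative charge. At the other end of the chain, C2 bears a trifluoroacetyl group, attached through its carbonyl carbon. The nitrile `COC[C:7]#[N:8]` is methoxyacetonitrile: its triple bond joins C7 to N8, N8 has no substituent, and C7 bears a methoxymethyl group. In the product `COC[c:7]1[n:8][c:2](C(=O)C(F)(F)F)[n:4][s:9]1`, the new five-membered thiadiazole ring carries no formal charge, and neither C2-N4 nor N8-C7 remains a triple bond. The trifluoroacetyl group now stands on ring atom C2, between N4 and N8, and the methoxymethyl group stands on ring atom C7, between N8 and S9. Barriers from the separated molecules, in electronic energy, in the gas phase, on geometries optimised at B3LYP-D3(BJ)/def2-SVP. This step's barrier is 2.0 kcal/mol at B3LYP-D3(BJ)/def2-SVP and 5.6 kcal/mol at B3LYP-D3(BJ)/def2-TZVP: it moves by +3.6 kcal/mol. The 35 steps of its class computed alike show +3.0 kcal/mol in the median for that change, eight of ten between +2.3 kcal/mol and +3.5 kcal/mol: this step lies over the upper end of that span. What to allow for on a next step of this class computed alike: 0.7 kcal/mol around the barrier at B3LYP-D3(BJ)/def2-SVP with the class's median added, as in eight of ten or more of these steps. Left as it stands, this step's 2.0 kcal/mol at B3LYP-D3(BJ)/def2-SVP lies 3.6 kcal/mol from its barrier at B3LYP-D3(BJ)/def2-TZVP; the class's median added gives a sum of 5.0 kcal/mol, 0.6 kcal/mol away: within the allowance; the allowance is the longer of the span's two sides from the median, so a step beyond the end nearer the median can still lie within the allowance. This step is itself among the 35 steps counted.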